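`CCC[C:1](=[CH2:2])[CH2:6][B-:4](F)(F)[N+:7](C)=[CH2:3]`

The bond to be made is C2-C3 and the bond to be broken is C6-B4, in the labelled reaction `CCC[C:1](=[CH2:2])[CH2:6][B-:4](F)(F)[N+:7](C)=[CH2:3]>>CCC[C:1]([CH2:2][CH2:3][N:7](C)[B:4](F)F)=[CH2:6]`. As drawn, from left to right, this step is a transfer of the allyl group from boron to the imine carbon within the adduct of an allylborane with an imine, over a ring of six, giving an aminoborane. The reactant, `[CH2:2]=[C:1](CCC)[CH2:6][B-:4](F)(F)[N+:7](=[CH2:3])C`, is one molecule carrying two formal charges, a negative one on B4 and a positive one on N7. B4 bears two fluorine atoms beside its bond to C6, the carbon of a methylene group attached to C1. C1 carries a propyl chain and a double bond to the terminal methylene carbon C2. N7 bears a methyl group and a double bond to C3, a second terminal methylene carbon, so the two methylene ends C2 and C3 are the carbons that meet. The ring of six atoms runs C1, C2, C3, N7, B4, C6. The product, `[CH2:6]=[C:1](CCC)[CH2:2][CH2:3][N:7](C)[B:4](F)F`, is again one molecule, and it carries no formal charge. The new C2-C3 bond links C1 and N7 through two methylene carbons. With C6-B4 lost, B4 has four neighbouring atoms on the reactant side and three on the product side. C1-C6 rises to a double bond, which makes C6 the terminal methylene carbon of the product. C2-C1 drops to a single bond, and N7-C3 drops to a single bond. For both reaction energies the reactant side's energy is taken off the product side's: a difference between the reactant and the product, each at its lowest located minimum; throughout this class one molecule becomes another; a single level serves throughout, B3LYP-D3(BJ)/def2-SVP in the gas phase, for geometries and harmonic frequencies too. For this step the calculation gives a reaction energy of -24.3 kcal/mol in electronic energy and of -22.3 kcal/mol with zero-point energy: its correction is +2.0 kcal/mol. The correction is a change in zero-point energy, the energy that every vibration keeps even at absolute zero: as many molecules leave as entered, and what changes is how stiff the vibrations are. Over 17,607 computed steps of every class in which one molecule becomes another (up to 26 non-hydrogen atoms), the corrections centre on a median of 0.0 kcal/mol, with four in five between -0.9 kcal/mol and +1.9 kcal/mol; so the rule by the count of molecules reads, for a step of no known class: its electronic reaction energy unchanged, with 1.9 kcal/mol as the margin. The 192 steps counted for this class have their median correction at +1.8 kcal/mol, and four in five of the corrections lie between +1.5 kcal/mol and +2.1 kcal/mol; this step's own correction lies inside that range. The reaction energy with zero-point energy of a further step of this class is estimated as its electronic reaction energy plus 1.8 kcal/mol, the margin being 0.3 kcal/mol, that range's farthest reach from its median, which covers at least four in five of the counted steps; both margins are on the correction between the two kinds of energy, neither on the level's own error. Worked on this step, the rule by the count of molecules keeps -24.3 kcal/mol; the calculation has -22.3 kcal/mol; the two lie 2.0 kcal/mol apart, outside the count's margin of 1.9 kcal/mol. The class's rule on this step: -24.3 kcal/mol plus 1.8 kcal/mol gives -22.5 kcal/mol, which lies 0.2 kcal/mol from the computed -22.3 kcal/mol, inside the class's margin of 0.3 kcal/mol; of the two the class's rule lands nearer.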